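The step under discussion is `C[N:3]1[C:1](=O)[CH2:8][C@@H:4]1C>>C/[N:3]=[CH:4]/C.O=[C:1]=[CH2:8]`. In this step, as in every member of its class, a carbon-carbon bond breaks, a carbon-nitrogen bond breaks, a carbon-carbon single bond becomes a double bond and a carbon-nitrogen single bond becomes a double bond; the members are steps that start from one molecule, all from two public data sets and recomputed here. In the steps of one class the same bonds change and the same ones share an atom; the members have at most 9 non-hydrogen atoms. The bonds in question are four: C4-C8 breaks, N3-C1 breaks, C8-C1 rises to a double bond and C4-N3 rises to a double bond. The reactant is a four-membered lactam, its ring running from N3 through C1, C8 and C4 back to N3. The two bonds that break lie opposite each other in that ring and share no atom, and the two that rise to double bonds are the remaining ring bonds. C1 is the carbonyl carbon, doubly bonded to the oxygen outside the ring, and N3 is the amide nitrogen joined to it, carrying a methyl group. C8 is a methylene carbon. C4 bears a hydrogen and a methyl group and is the one stereocentre of the reactant as drawn. The product side holds two open-chain molecules. One is an imine, its new double bond between N3 and C4 drawn trans. The other is ketene, in which C1 carries double bonds to oxygen and to C8. At the saddle point the reacting atoms C1, N3, C4 and C8 form a ring of four atoms. Both barriers count from the minimum at the reactant end of the path, at B3LYP-D3(BJ)/def2-SVP in the gas phase, with geometries and harmonic frequencies of that level; in this class one molecule passes through the saddle point. The energy that vibrations keep at absolute zero, the zero-point energy, differs between starting point and saddle point: that difference is added to the electronic barrier. With zero-point energy the barrier of this step reads 67.4 kcal/mol, in electronic energy 70.8 kcal/mol: they differ by the correction, -3.4 kcal/mol. Counted over 77 of the class's steps, the correction has a median of -3.1 kcal/mol; the middle four fifths reach from -3.9 kcal/mol to -1.9 kcal/mol; the step told here lies inside that range. Taking 3.1 kcal/mol off the electronic barrier of each of these steps gave the one with zero-point energy to within 1.2 kcal/mol in at least four cases in five: the margin to keep. Checked on this step itself: 67.7 kcal/mol from the rule, 67.4 kcal/mol from the calculation, a distance of 0.3 kcal/mol, inside the margin.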